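In the sultine `O=[S@:4]1[CH2:9][C:2](c2cccc(Cl)c2)=[CH:1][CH2:7][O:8]1` the one carbon substituent sits directly on a reacting atom: C2 carries a phenyl ring, with a chlorine meta to the point of attachment. Written out in full, the step is `O=[S@:4]1[CH2:9][C:2](c2cccc(Cl)c2)=[CH:1][CH2:7][O:8]1>>O=[S:4]=[O:8].Clc1cccc([C:2](=[CH2:9])[CH:1]=[CH2:7])c1`. As drawn, from left to right, this step is a retro-hetero-Diels-Alder loss of sulfur dioxide from a sultine to a diene.

C2 is an alkene carbon, and its partner in the double bond, C1, bears one hydrogen. Next to C2 stands C9, a methylene group bonded to sulfur, S4. Next to C1 stands C7, a methylene group bonded to the ring oxygen, O8. S4 and O8 are bonded to each other, so the ring as drawn has six atoms: S4, C9, C2, C1, C7 and O8. Beyond its two ring bonds, S4 carries a doubly bonded oxygen outside the ring, and the drawing marks S4 as a stereocentre.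

Two ring bonds break: C9-S4 on the carbon side of the sulfur and C7-O8 on the carbon side of the ring oxygen. That cuts the ring into two molecules. O8-S4 rises to a double bond, which gives `O=[S:4]=[O:8]`, with S4 now bearing two doubly bonded oxygens and no stereocentre. In the carbon fragment, C9-C2 rises to a double bond and C1-C7 rises to a double bond, while C2-C1 drops to a single bond. The result is the diene `[CH2:7]=[CH:1][C:2](=[CH2:9])c1cccc(Cl)c1`, with methylene ends at C9 and C7, the aryl ring on C2 and one hydrogen on C1.

The geometries come from B3LYP-D3(BJ)/def2-SVP; the barriers, electronic energies in the gas phase, count from the reactant at its lowest located minimum. This step's barrier is 19.0 kcal/mol at B3LYP-D3(BJ)/def2-SVP and 23.4 kcal/mol at ωB97M-V/def2-TZVP: it moves by +4.4 kcal/mol. Of its class 105 steps are computed alike: for them that move has a median of +4.9 kcal/mol, and eight of ten lie between +3.5 kcal/mol and +7.6 kcal/mol: this step lies inside that span. A next step of this class computed alike: its barrier at B3LYP-D3(BJ)/def2-SVP plus the class's median, give or take 2.7 kcal/mol, is what to expect at ωB97M-V/def2-TZVP: it held in eight of ten or more of these steps. This step's own sum, 23.9 kcal/mol, misses its barrier at ωB97M-V/def2-TZVP by 0.5 kcal/mol: within the allowance; without the median added the miss is 4.4 kcal/mol; this step is itself among the 105 steps counted.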